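Which bonds have to be made and broken, atom label by atom label, in `O=[C:9]([N:7]=[N+:6]=[N-:5])[c:2]1cccc(F)c1>>[N:5]#[N:6].O=[C:9]=[N:7][c:2]1cccc(F)c1`? The step drawn here, read from left to right, is a Curtius rearrangement. One bond has to be made, C2-N7, and two have to be broken, C2-C9 and N7-N6. The left side holds a single molecule, an acyl azide, and the right side holds two. In the acyl azide, the carbonyl carbon C9 carries three things: its oxygen, the ring carbon C2 and the nitrogen N7. That nitrogen opens a chain of three nitrogens. N7 is double-bonded to N6, and N6 is double-bonded to N5. N6 bears a formal plus charge and N5 a formal minus charge, while N7 bears no formal charge. C2 belongs to a benzene ring of six carbons and carries the acyl group. The ring has one further substituent, a fluorine, which stands meta to the acyl group, on the ring carbon two positions along from C2. The other four ring carbons each carry a hydrogen. Neither a catalyst nor a second reagent appears in the drawn equation. On the right, N6-N5 rises to a triple bond, and N5 and N6 stand apart as the nitrogen molecule, with both formal charges gone. The other product is an isocyanate: C9-N7 rises to a double bond, C9 bears its oxygen and N7, and the ring carbon C2 now bears N7. Gas phase, electronic energies, barriers from the reactant at its lowest located minimum; the geometries come from B3LYP-D3(BJ)/def2-SVP. Between B3LYP/def2-SVP and B3LYP-D3(BJ)/def2-SVP this step's barrier moves by +0.4 kcal/mol: from 40.7 kcal/mol to 41.1 kcal/mol. Among the 203 steps of its class computed alike the median move is +0.3 kcal/mol; between -0.2 kcal/mol and +0.6 kcal/mol lie eight of ten: this step lies inside that span. A small median move, +0.3 kcal/mol: on a next step of this class computed alike allow for 0.5 kcal/mol around the barrier at B3LYP/def2-SVP with the median added: so near the sum came to the barrier at B3LYP-D3(BJ)/def2-SVP in eight of ten or more of these steps. On this step itself 40.7 kcal/mol with the median added gives 41.0 kcal/mol, 0.1 kcal/mol from the 41.1 kcal/mol at B3LYP-D3(BJ)/def2-SVP: within that allowance. B3LYP-D3(BJ)/def2-SVP puts this step's barrier too high: on the same geometries ωB97M-V/def2-TZVP gives 31.9 kcal/mol.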